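`[CH2:4]=[O+:8][O-:5].CC(C)[C:3](C)=[CH2:6]`

The bonds that change are named by the labels in this scheme, and they are C4-C3, O5-C6, C4-O8 and C3-C6: `[CH2:4]=[O+:8][O-:5].CC(C)[C:3](C)=[CH2:6]>>CC(C)[C@@:3]1(C)[CH2:4][O:8][O:5][CH2:6]1`. The step drawn here, read from left to right, is a 1,3-dipolar cycloaddition of a carbonyl oxide to an alkene.

On the left stands the carbonyl oxide `[CH2:4]=[O+:8][O-:5]`, a chain of three heavy atoms. C4 is a methylene carbon, carrying two hydrogens and nothing else. It is double-bonded to the central oxygen O8, which carries the formal positive charge. O8 is single-bonded to the terminal oxygen O5, which carries the formal negative charge. Beside it stands the alkene `CC(C)[C:3](C)=[CH2:6]`, with its double bond between C3 and C6. C6 is a methylene end with two hydrogens. C3 bears two groups, a methyl group and an isopropyl group, so it has no hydrogen of its own. The isopropyl group joins C3 through its central carbon, which carries one hydrogen and two methyl groups, and that carbon stands right next to the reacting atom C3.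

Take the bonds one by one. C4-C3 forms: the methylene end of the oxide bonds to the substituted carbon of the alkene. O5-C6 forms: the terminal oxygen bonds to the methylene end of the alkene. C4-O8 drops to a single bond, and C3-C6 drops to a single bond. The central oxygen O8 makes no new bond, and the two oxygens stay joined to each other. The new links tie the two molecules at both ends of each: C4 and O5 of the oxide, C3 and C6 of the alkene.

The product `CC(C)[C@@:3]1(C)[CH2:4][O:8][O:5][CH2:6]1` is a five-membered ring of C3, C4, O8, O5 and C6, with three carbons and two adjacent oxygens. Both formal charges are gone in it. C3 stands between C4 and C6 in the ring and keeps its methyl and isopropyl groups; its two ring branches are identical, so it is not a stereocentre, and its stereo mark in the drawing comes only from the labels. C4 and C6 are both methylene carbons of the ring, each bonded to C3 and to one ring oxygen. Every atom of both partners ends up in the product.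

At B3LYP-D3(BJ)/def2-SVP in the gas phase: electronic energies, counted from the complex of the two partners; a bond's progress is the share made of its change in Wiberg bond order between the path's two ends. The barrier comes to 4.9 kcal/mol, the reaction energy to -57.4 kcal/mol. The saddle point in numbers: C4-C3 2.43 Å (bond order 0.22) and O5-C6 2.39 Å (bond order 0.20). On the mean the two forming bonds have come 21% of their way at the saddle point; the 66 steps of its class computed alike show a median of 21%, eight of ten between 17% and 27%: this step lies inside that span. Halved at the median of their reaction energies, -52.5 kcal/mol, these steps show a median of 20% at the saddle points of the more downhill half and of 25% in the other half: in this class the bonds have come less far at the saddle points of the more downhill steps; this step is of the more downhill half. Three classes computed alike, in the order of their median reaction energies, each with that median and with the median of how far the bonds have come at its saddle points: this step's own class, 66 steps: -52.5 kcal/mol, 21%; 470 steps of the kind a 1,3-dipolar cycloaddition of an azide to an alkene: -20.4 kcal/mol, 35%; 624 steps of the kind a [1,5]-sigmatropic hydrogen shift: -1.7 kcal/mol, 49%. Eight of ten or more of the steps of this step's class keep within 6 points of its median; allow for as much on a next step of the class; less far the more downhill that next step is.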